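`COC(=O)c1ccc(Oc2ccc([C@H]3S[C@@H](C)C(=O)[NH:9][c:5]4c3c(C)[n:1][n:4]4-[c:2]3[cH:3]ccc[c:6]3[CH3:8])cc2)cc1`

Start with the groups beside the moving bond, N4-C2, in this molecule: `COC(=O)c1ccc(Oc2ccc([C@H]3S[C@@H](C)C(=O)[NH:9][c:5]4c3c(C)[n:1][n:4]4-[c:2]3[cH:3]ccc[c:6]3[CH3:8])cc2)cc1`. Next to the axis, C5 belongs to a fused ring, N1 is bare, C6 bears a methyl group and C3 bears a hydrogen. The fused ring is a lactam with sulfur in it, its nitrogen sits on C5 and carries H9, and the methyl group on C6 carries H8. The step is a biaryl-type turn through the plane. Going through the plane brings C5 past C3 and N1 past C6. A second flat form, C5 beside C6, was left out.

Before any calculation, the forecaster saw a pyrazole joined through N4 to an aryl ring at C2, and reasoned that the wider outer angles of the pyrazole spread the neighbouring groups apart, which makes contacts softer than in a true biphenyl. The start ought to be strongly twisted, the forecaster thought, with the bond flanked by the methyl group at C6 and by the lactam nitrogen on C5, whose H9 points toward the aryl ring. H9 leaning over the face of the aryl ring might help that twist a little, the forecaster added, while conjugation across the bond contributes hardly anything. The flat form with C5 beside C3 looked like the easier passage to the forecaster, as the methyl group meets only N1, which has a lone pair and no hydrogen, and H8 might even gain a weak attraction there. The real clash, in this reading, lay between H3 on C3 and the lactam nitrogen with its H9, and the forecaster saw relief in splayed bond angles, an amide nitrogen bent out of plane and some puckering of the fused lactam ring. Flattening would also give up the weak contact from H9 to the aryl face, the forecaster noted, and win back some conjugation between the rings. All this added up, in the forecaster's mind, to a moderate barrier.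

Here is how the calculation came out. Barriers are gas-phase electronic energies above the starting form; a free energy is named as such. The level is a learned one: OrbMol v2, a neural network potential that copies ωB97M-V/def2-TZVPD; only one starting conformer was followed. The path runs over a saddle point 7.7 kcal/mol above the start in electronic energy. Thermal terms turn that into a free energy barrier of 9.7 kcal/mol at 298 K, low modes after Grimme. On the barrier the forecaster said 7.5 kcal/mol, which is 0.2 kcal/mol too low. 0.2 kcal/mol in electronic energy parts the two ends, which count as level. Counted in free energy, end minus start is 0.7 kcal/mol.

Now the shape along the path. The angle between the two ring planes reads 3° at the transition state, against about 60° in the first minimum and about 60° in the second minimum. The guess for the twist at the start, 67°, lay about 7° too wide. The torsion angle C5-N4-C2-C6 measures 177° at the transition state. Take the lactam side first. The nearest approach on that side is H9···H3 at 2.06 Å. Across the bond, on the methyl side, at the transition state N1···H8 is down to 2.50 Å. The angle N4-C2-C6 is 120° in the first minimum, 122° at the transition state and 120° in the second minimum. N4-C2 moves from 1.43 Å through 1.43 Å at the transition state to 1.42 Å.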